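As drawn in `C[CH:9]([CH:3]=[O:4])[CH:5](NN)[OH:7]>>C/[CH:9]=[CH:3]\[OH:4].NN[CH:5]=[O:7]`, C9 carries a methyl group and one hydrogen and joins two carbons: C3, the aldehyde carbon with its double bond to O4, and C5, which bears the hydroxyl oxygen O7, a hydrazino group and one hydrogen. The steps classed with this one are steps that start from one molecule, taken from two public data sets and computed anew; they share one pattern of bonds with it: a hydrogen-oxygen bond forms, a carbon-carbon bond breaks, a hydrogen-oxygen bond breaks, a carbon-carbon single bond becomes a double bond, a carbon-oxygen single bond becomes a double bond and a carbon-oxygen double bond becomes a single bond. For the class it counts which bonds change and which of them share an atom, nothing else in the molecule; no member has more than 10 non-hydrogen atoms. The reactant `C[CH:9]([CH:3]=[O:4])[CH:5]([OH:7])NN` is one open chain, and its hydroxyl hydrogen, H7, stands on O7, with the three carbons C3, C9 and C5 between O7 and O4. H7 passes from O7 to O4: H7-O7 breaks and O4-H7 forms. C9-C5 breaks, and the chain comes apart into two molecules. C5-O7 rises to a double bond, C3-C9 rises to a double bond, and C3-O4 drops to a single bond. At the saddle point the reacting atoms form a ring of six atoms. One product is the enol `C/[CH:9]=[CH:3]\[OH:4]`, where C3 bears the new hydroxyl group on O4 and the methyl group on C9 stands cis to it across the new double bond. The other is the formyl hydrazine `NN[CH:5]=[O:7]`, where C5 is now a carbonyl carbon bonded to the hydrazino group. Both barriers are electronic energies in the gas phase, counted from the minimum at the reactant end of the path, on geometries from B3LYP-D3(BJ)/def2-SVP. Between B3LYP/def2-SVP and B3LYP-D3(BJ)/def2-SVP this step's barrier moves by -0.4 kcal/mol: from 18.3 kcal/mol to 17.9 kcal/mol. That move has a median of -0.5 kcal/mol in its class (36 steps computed alike) and runs from -0.8 kcal/mol to 0.0 kcal/mol in eight of ten: this step lies inside that span. In the median the class hardly moves, by -0.5 kcal/mol: what matters is the allowance; the barrier at B3LYP-D3(BJ)/def2-SVP of a next step computed alike is estimated by its barrier at B3LYP/def2-SVP with the class's median added, give or take 0.5 kcal/mol: it held in eight of ten or more of these steps. On this step itself the barrier at B3LYP/def2-SVP lies 0.4 kcal/mol from the one at B3LYP-D3(BJ)/def2-SVP; the median added brings it to 17.8 kcal/mol, 0.1 kcal/mol away: within the allowance. The 36 steps counted include this step.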